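Which bonds have to be made and broken to get across `CC(C)[C-:8]([N+:5]#[C:6]C)[C:9](C)=[O:1]>>CC(C)[c:8]1[n:5][c:6](C)[o:1][c:9]1C`? As drawn, from left to right, this step is a ring closure of a C-acyl nitrile ylide to an oxazole. Compare the two sides atom by atom and you find one new bond: C6-O1 forms, joining the carbon of the triple bond to the carbonyl oxygen of the acyl group. And which bond is gone? None is lost outright in the drawing; what you find elsewhere are changes of bond order. C9-O1 drops to a single bond. C8-C9 rises to a double bond. C6-N5 drops to a double bond. What are the two molecules you are looking at? On the left you have an open chain with two formal charges: the negative one stands on C8, the positive one on N5. On the right you have a neutral molecule built around a five-membered ring, and you can draw it with no formal charge on any atom. Where does the new bond place the acyl oxygen? O1 now stands in the ring, bonded to both C9 and C6. What sits at the reacting atoms? You have an isopropyl group on C8, a methyl group on C6 and a second methyl group on C9. A single level serves throughout, B3LYP-D3(BJ)/def2-SVP in the gas phase, for geometries and harmonic frequencies too; throughout this class one molecule becomes another; for both reaction energies the reactant side's energy is taken off the product side's: a difference between the reactant and the product, each at its lowest located minimum. This step has an electronic reaction energy of -41.8 kcal/mol; with zero-point energy it stands at -39.4 kcal/mol: a correction of +2.4 kcal/mol. The correction is a change in zero-point energy, the energy that every vibration keeps even at absolute zero: no molecule is gained or lost here, so the correction reflects stiffer or softer vibrations, not more or fewer of them. Over all 17,607 computed steps in which one molecule becomes another, whatever their class, none larger than 26 non-hydrogen atoms, the corrections centre on a median of 0.0 kcal/mol, with four in five between -0.9 kcal/mol and +1.9 kcal/mol; so the rule by the count of molecules reads, for a step of no known class: its electronic reaction energy unchanged, with 1.9 kcal/mol as the margin. In this one class 54 steps are counted: median correction +2.2 kcal/mol, four fifths of them between +1.8 kcal/mol and +2.5 kcal/mol; the step told here stands inside that range. To estimate the reaction energy with zero-point energy of a further step of this class, add 2.2 kcal/mol to its electronic reaction energy and allow a margin of 0.4 kcal/mol, that range's farthest reach from its median, which covers at least four in five of the counted steps; the two margins come from how far the corrections scatter; the error of the level itself is in neither. Here the rule by the count of molecules leaves -41.8 kcal/mol as it stands, and the calculation gives -39.4 kcal/mol: a gap of 2.4 kcal/mol, outside that rule's margin of 1.9 kcal/mol. Worked with the class's median, -41.8 kcal/mol plus 2.2 kcal/mol comes to -39.6 kcal/mol, which lies 0.2 kcal/mol from the computed -39.4 kcal/mol, inside the class's margin of 0.4 kcal/mol; the nearer estimate is the class's. B3LYP-D3(BJ)/def2-SVP puts this step's electronic reaction energy too high: on the same geometries ωB97M-V/def2-TZVP gives -50.8 kcal/mol.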